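Two bonds define the step `COC(=O)[C:3]1=[CH:2][C@@:4](C)([C:5](=O)OC)[CH:6]=[CH:1]1>>COC(=O)[C:3]1=[CH:1][C@H:6]([C:5](=O)OC)[C:4](C)=[CH:2]1`: C5-C6 forms and C5-C4 breaks. C5 is the carbonyl carbon of a methoxycarbonyl ester group, and it is the atom that changes its partner in the ring. As drawn, from left to right, this step is a [1,5]-sigmatropic shift of an acyl group around a cyclopentadiene ring.

The reactant is a cyclopentadiene: its five-membered ring is all carbon and holds two double bonds. Read round the ring, the atoms run C3, C2, C4, C6, C1 and back to C3, with double bonds between C3 and C2 and between C6 and C1. C4 is the saturated ring atom. It carries a methyl group and the ester group that contains C5, so it bears no hydrogen, and it is drawn as a stereocentre. C2, C6 and C1 each carry one hydrogen. C3 carries a second ester group, and this group stands on C3 on both sides of the arrow.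

The product is again a cyclopentadiene, built from the same ring atoms. Read round the ring, they now run C3, C1, C6, C4, C2 and back to C3, with double bonds between C3 and C1 and between C4 and C2. C6 is now the saturated ring atom. It carries its hydrogen and the ester group with C5, and it is the drawn stereocentre of the product. C4 keeps its methyl group and is now a doubly bonded ring carbon with no other substituent.

The drawn double bonds change places along with the ester group. C4-C2 rises to a double bond, and C1-C3 rises to a double bond. C6-C1 drops to a single bond, and C3-C2 drops to a single bond. C4 and C6 are neighbours in the ring, so the ester group moves to the adjacent ring atom. Its carbonyl oxygen and its methoxy group stay on C5 throughout. At the reacting atoms, then, the step bears a methyl group on C4 and a hydrogen on C6, and the ring atoms next to them, C2 and C1, each bear a hydrogen and are both bonded to C3, the carbon with the second ester group.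

How far along its path does the saddle point of this shift lie?

A bond's progress is the share made of its change in Wiberg bond order from end to end of the path; the energies, electronic, in the gas phase, at B3LYP-D3(BJ)/def2-SVP, count from the minimum at the reactant end of the path. 27.8 kcal/mol up to the saddle point, -4.0 kcal/mol from end to end of the path. The saddle point in numbers: C5-C6 1.90 Å (bond order 0.42) and C5-C4 1.91 Å (bond order 0.42). At the saddle point the two forming and breaking bonds have come 49% of their way on the mean; its class, 184 steps computed alike, has a median of 49%, with eight of ten from 48% to 52%: this step lies at that median. Of these steps the half with a reaction energy of -2.7 kcal/mol or under has its saddle points at a median of 49%, the other half at 50%: within a point of each other: in this class the two halves do not part; this step is of the half with the lower reaction energies. Taken class by class, 167 classes computed alike: the classes' saddle points lie at a median of 26% in the third with the most downhill median reaction energies (-107.9 kcal/mol to -35.0 kcal/mol), 39% in the middle third, 51% in the third at the uphill end (-7.8 kcal/mol to +38.4 kcal/mol); this step's class, at -2.7 kcal/mol, belongs to the last third; for related steps textbooks know this direction, the more downhill the earlier the saddle point, as the Hammond postulate. On a next step of this step's class allow for 3 points to either side of the class's median: eight of ten or more of its steps lie within that.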